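On seeing the structures, the forecaster thought of a carbon group hopping from one nitrogen to its neighbour. The starting material is `[H]/N=C(/N=C)N(O)C(=C)C`, and with labels on the reacting atoms it reads `[H]/N=[C:8](/[N:6]=C)[N:1](O)[C:4](=C)C`. N1 carries a hydroxyl group and the isopropenyl carbon C4. N1 is joined to C8, and C8 is also joined to N6, which is drawn with a double bond to a methylene group. In the product, `[H]/N=[C:8]([N:6]([CH2-])[C:4](=C)C)\[N:1]=[O+]\[H]`, C4 stands on N6. So the N1-C4 bond breaks and the C4-N6 bond forms, and both nitrogens hang on the same carbon, C8. As drawn, the product has a negative formal charge on the methylene carbon at N6 and a positive one on the oxygen at N1.

The forecaster pictured C4 sitting between the two nitrogens on its way across, in a cyclic arrangement of four atoms. It reasoned that the migrating carbon would have to keep partial bonds to both nitrogens with poor overlap, and that this should be costly. The forecaster argued that the product, with its two separated charges on positions that should stabilise them poorly, would lie above the reactant in energy. From that it expected a saddle point that looks like the product, and it guessed a late transition state. To the forecaster that meant a forming bond that should already be fairly short, and a breaking bond that should be stretched beyond a normal single bond. The forecaster thought that the trigonal carbon C4 might take some bonding from both sides, and that the hydroxyl oxygen could begin to feed a lone pair toward N1 as the carbon leaves. It judged that neither help would be enough, so it expected a very high barrier.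

Now to what the calculation gives, beginning with the geometry. The located saddle point has a single imaginary frequency of 535i cm-1, and the path runs in one stage. The bond that has to go starts as N1-C4 at 1.42 Å at the reactant end of the path. In the optimised saddle point one finds N1-C4 at 1.86 Å at the transition state. On this distance, the forecast of 2.05 Å for N1-C4 is 0.19 Å longer than the calculated value. The new bond comes next, and the same structure has C4-N6 at 1.68 Å. The forecast of 1.85 Å for C4-N6 is 0.17 Å longer than the calculated value. Once the migration is complete, the path ends with C4-N6 at 1.45 Å at the product end of the path. Side by side, C4-N6 at the transition state, 1.68 Å, is shorter than N1-C4, 1.86 Å. In the motion that carries the molecule over the top, of the stretching of the two forming and breaking bonds in the imaginary mode, C4-N6 makes up 49%.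

How far have the bonds come at that point? A word on the measures: the bond orders are of Wiberg's kind, in the IAO basis and the charges are IAO charges, at B3LYP-D3(BJ)/def2-SVP. By this count, C4-N6 has made 67% of its change in bond order at the transition state, and N1-C4 has made 56% of its change in bond order. For the pair, the two forming and breaking bonds have made 61% of their change in bond order on average. Regarding where the saddle point lies along the path, the blind forecast that the transition state would be late holds: the transition state is late. The bond from N1 to the central carbon also takes part, and the analysis shows N1-C8 with a bond order of 1.19 at the transition state. The charges move as well. The accepting nitrogen begins as N6 with a charge of -0.28 e at the reactant end of the path and is found as N6 with a charge of -0.06 e at the transition state. The nitrogen that gives up the carbon begins as N1 with a charge of 0.00 e at the reactant end of the path and is found as N1 with a charge of -0.17 e at the transition state.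

What remains is the cost. For the energies, barriers are counted from the minimum at the reactant end of the path; unless something else is named they are given in electronic energy, in the gas phase, at M06-2X/def2-TZVP//B3LYP-D3(BJ)/def2-SVP. From end to end the step has a reaction energy of 25.2 kcal/mol in electronic energy between the minima at the two ends of the path at M06-2X/def2-TZVP//B3LYP-D3(BJ)/def2-SVP in the gas phase. For the height of the saddle point, keeping the structures of the saddle point and of the minima on both sides as B3LYP-D3(BJ)/def2-SVP gave them, the barrier in electronic energy above the minimum at the reactant end of the path in the gas phase is 58.3 kcal/mol at B3LYP-D3(BJ)/def2-SVP, 59.9 kcal/mol at ωB97M-V/def2-TZVP and 61.0 kcal/mol at M06-2X/def2-TZVP. As to the barrier, the blind forecast of 55.0 kcal/mol for the barrier in electronic energy above the minimum at the reactant end of the path at M06-2X/def2-TZVP//B3LYP-D3(BJ)/def2-SVP in the gas phase lies 6.0 kcal/mol under the calculated value.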